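`C[C:4]1=[CH:2][C:7](=O)[C@H:3]1c1ccco1`

Each reactant is drawn as a four-membered ring of C3, C4, C2 and C7, with a carbonyl oxygen on C7, a methyl group on C4 and a double bond between C4 and C2. The remaining substituent stands on C3, and it is the one change between the two reactions: a 2-furyl group in `C[C:4]1=[CH:2][C:7](=O)[C@H:3]1c1ccco1` and a methoxy group in `CO[C@@H:3]1[C:7](=O)[CH:2]=[C:4]1C`. The ring opens when C7-C3 breaks. C7-C2 rises to a double bond, C4-C3 rises to a double bond and C2-C4 drops to a single bond, leaving C7 as a ketene carbon. The varied group therefore sits directly on an atom that loses a bond.

The forecaster reasoned that the group on C3 would swing outward in both ring openings. It reasoned that the barrier would then depend on how strongly that group fed electrons into C3 during the stretch of C7-C3. The forecaster expected the oxygen lone pair of the methoxy group to do this directly and strongly. The forecaster thought the donation of the 2-furyl group would be weaker and spread over a ring. The forecaster concluded that the methoxy member would have the lower barrier, and it guessed a definite size for the gap.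

What follows is electronic energy at ωB97M-V/def2-TZVP on geometries from B3LYP-D3(BJ)/def2-SVP in the gas phase wherever nothing else is named, with each barrier counted from the minimum at the reactant end of the path. The blind forecast that the methoxy member would have the lower barrier does not hold: the barrier in electronic energy above the minimum at the reactant end of the path at ωB97M-V/def2-TZVP//B3LYP-D3(BJ)/def2-SVP in the gas phase for the methoxy member, 25.7 kcal/mol, is higher than that for the 2-furyl member, 24.1 kcal/mol. On the size of the gap, the blind forecast of 3.0 kcal/mol for the gap by which the methoxy member would lie below the other, both barriers taken in electronic energy above the minimum at the reactant end of the path at ωB97M-V/def2-TZVP//B3LYP-D3(BJ)/def2-SVP in the gas phase, came out 4.6 kcal/mol too large. Across the pair, the barrier in electronic energy above the minimum at the reactant end of the path at ωB97M-V/def2-TZVP//B3LYP-D3(BJ)/def2-SVP in the gas phase of the methoxy member lies 1.6 kcal/mol above that of the 2-furyl member.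

The next place to look is the transition state of each member, at C7-C3, the one bond that breaks and the bond on the carbon bearing the varied group. Bond orders are Wiberg bond orders in the IAO basis, at B3LYP-D3(BJ)/def2-SVP. The two members are about the same in the C7-C3 distance and the share of its change in bond order that C7-C3 has made, all at the transition state. As for the place of the saddle point along the path, the transition state is central in both members. At the open-chain end of the step, the reaction energy in electronic energy between the minima at the two ends of the path at ωB97M-V/def2-TZVP//B3LYP-D3(BJ)/def2-SVP in the gas phase for the 2-furyl member, 0.2 kcal/mol, and that for the methoxy member, 0.5 kcal/mol, are about the same.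

One further pair of barriers comes from the method that supplied the geometries. The 2-furyl member has a barrier of 19.1 kcal/mol in electronic energy above the minimum at the reactant end of the path at B3LYP-D3(BJ)/def2-SVP in the gas phase for the 2-furyl member. The methoxy member has a barrier of 22.0 kcal/mol in electronic energy above the minimum at the reactant end of the path at B3LYP-D3(BJ)/def2-SVP in the gas phase for the methoxy member.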